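`[CH2:9]=[O+:3][O-:6].C[C:4]1=[CH:7]CCCC1=O`

Two bonds have to be made, C9-C4 and O6-C7, in the reaction `[CH2:9]=[O+:3][O-:6].C[C:4]1=[CH:7]CCCC1=O>>C[C@@:4]12C(=O)CCC[C@@H:7]1[O:6][O:3][CH2:9]2`. As drawn, from left to right, this step is a 1,3-dipolar cycloaddition of a carbonyl oxide to an alkene. In `[CH2:9]=[O+:3][O-:6]`, C9 carries two hydrogens and is doubly bonded to the central oxygen O3, which bears the formal positive charge, and the terminal oxygen O6 bears the formal negative charge. The other molecule, `C[C:4]1=[CH:7]CCCC1=O`, is a cyclic enone. Its ring holds six carbon atoms, one of them the ketone carbon. C4 carries a methyl group and is bonded to the ketone carbon, and its double-bond partner C7 carries one hydrogen and a ring methylene. On the product side stands the single molecule `C[C@@:4]12C(=O)CCC[C@@H:7]1[O:6][O:3][CH2:9]2`. C9-O3 drops to a single bond, and C4-C7 drops to a single bond. The formal charges on O3 and O6 are gone. C9 is now a methylene between O3 and C4. C4 has four carbon neighbours: the methyl carbon, the ketone carbon, C7 and C9. C7 is bonded to O6, C4, the ring methylene and its hydrogen. The product has two rings sharing one edge: the six-membered carbon ring and a new five-membered ring with two neighbouring oxygen atoms. By reaction energy is meant the difference between the separate, relaxed molecules of the two sides; electronic energies in the gas phase are used throughout; both levels are run on one set of geometries, from B3LYP-D3(BJ)/def2-SVP. For this step the calculation gives a reaction energy of -61.8 kcal/mol at B3LYP-D3(BJ)/def2-SVP and of -66.5 kcal/mol at ωB97M-V/def2-TZVP; that is a shift of -4.7 kcal/mol. In this class, with 241 steps counted, the median shift is -4.2 kcal/mol, with eight of ten between -5.1 kcal/mol and -3.0 kcal/mol; among those counted, this step lies inside that span. For a further step in this class, the reaction energy at ωB97M-V/def2-TZVP is estimated as the one at B3LYP-D3(BJ)/def2-SVP less 4.2 kcal/mol; 1.2 kcal/mol is the margin (how far that span reaches from its median); that margin is on the change of level alone. This step by the rule: -61.8 kcal/mol less 4.2 kcal/mol comes to -66.0 kcal/mol; the calculation at ωB97M-V/def2-TZVP has -66.5 kcal/mol; the two values lie 0.5 kcal/mol apart, inside the margin.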